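On the board we have `N#C/[CH:3]=[CH:8]/[CH:9]=[CH2:4].CCOC(=O)[C:5]#[C:7]C(F)(F)F>>CCOC(=O)[C:5]1=[C:7](C(F)(F)F)[CH2:4][CH:9]=[CH:8][C@H:3]1C#N`. We start with the groups on the reacting atoms. C3 carries the cyano group and is joined to C8, while C4 is a bare methylene end joined to C9. Across from them, C5 carries the ester group and C7 carries the trifluoromethyl group. Two bonds form, C4-C7 and C3-C5, and C9-C8 rises to a double bond, while C3-C8 and C4-C9 drop to single bonds and C5-C7 drops from a triple to a double bond. The product has a ring of six carbon atoms.

As drawn, from left to right, this step is a Diels-Alder reaction with an alkyne as the dienophile.

Turning an acyl group about its bond to the alkyne carbon can give more than one saddle point, and only one of them is given here, so its barrier is not shown to be the lowest; in a check of twelve reactions of ester and ketone alkynes (b3lyp-d3bj with def2-svp, three starts each, one group turned) two or three were found, the next about as high as the lowest on ten.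

What would somebody expect from these structures alone? Our forecaster had only the drawing to go on. The forecaster reasoned that the cyano group would make the diene a poor donor. It reasoned that the two groups on the alkyne would leave that partner a poor donor too. The forecaster expected a large frontier-orbital gap in both directions. The forecaster reasoned that an alkyne would give a tighter transition state than an alkene. The diene would have to pay for reaching the conformation that closes the ring. The forecaster expected the trifluoromethyl group to press against the ring as well.

For the far end of the step, the forecaster reasoned that two pi bonds would become two sigma bonds. It judged that the new ring would be an ordinary one. The forecaster expected the conjugation of the cyano group with the diene to be lost. It concluded that the step should release energy.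

Now we need a convention for the numbers: unless something else is named, an energy here is an electronic energy at ωB97M-V/def2-TZVP on geometries from B3LYP-D3(BJ)/def2-SVP in the gas phase and a barrier is counted from the separated molecules. The climb to the saddle point comes out as a 14.3 kcal/mol barrier at ωB97M-V/def2-TZVP//B3LYP-D3(BJ)/def2-SVP in the gas phase, in electronic energy, above the separated molecules. The blind forecast of 27.0 kcal/mol for the barrier in electronic energy above the separated molecules at ωB97M-V/def2-TZVP//B3LYP-D3(BJ)/def2-SVP in the gas phase lies 12.7 kcal/mol over the calculated value.

That is one barrier, so let us walk through its other readings. Zero-point energy comes in with a 15.5 kcal/mol barrier at ωB97M-V/def2-TZVP//B3LYP-D3(BJ)/def2-SVP in the gas phase, in electronic energy with zero-point energy, above the separated molecules. For enthalpy we write a 14.9 kcal/mol barrier at ωB97M-V/def2-TZVP//B3LYP-D3(BJ)/def2-SVP in the gas phase, in enthalpy, above the separated molecules. Free energy brings us to a 29.8 kcal/mol barrier at ωB97M-V/def2-TZVP//B3LYP-D3(BJ)/def2-SVP in the gas phase, in free energy (harmonic, 1 atm), above the separated molecules.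

The treatment of low modes after Grimme places each vibration's entropy between that of a harmonic oscillator and that of a free rotor, the softer vibrations lying closer to the rotor, while zero-point energy and enthalpy stay harmonic. With that treatment the board reads a 30.2 kcal/mol barrier at ωB97M-V/def2-TZVP//B3LYP-D3(BJ)/def2-SVP in the gas phase, in free energy (low modes after Grimme, 1 atm), above the separated molecules.

The standard state is our last switch in this row. The harmonic entry becomes a 27.9 kcal/mol barrier at ωB97M-V/def2-TZVP//B3LYP-D3(BJ)/def2-SVP in the gas phase, in free energy (harmonic, 1 M), above the separated molecules. Its partner with the softened low modes is a 28.3 kcal/mol barrier at ωB97M-V/def2-TZVP//B3LYP-D3(BJ)/def2-SVP in the gas phase, in free energy (low modes after Grimme, 1 M), above the separated molecules.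

Now we keep the geometries and change the method. Level after level on the same structures (the saddle point and the minima on both sides, from B3LYP-D3(BJ)/def2-SVP), the barrier in electronic energy above the separated molecules in the gas phase reads 7.8 kcal/mol at B3LYP-D3(BJ)/def2-SVP, 18.1 kcal/mol at B3LYP/6-31G(d), 7.1 kcal/mol at B3LYP-D3(BJ)/6-31G(d), 14.2 kcal/mol at ωB97X-D/6-311+G(d,p) and 14.3 kcal/mol at ωB97M-V/def2-TZVP. Each entry can also be set against the geometry's own level. We take the first shift: in electronic energy in the gas phase, the change from B3LYP-D3(BJ)/def2-SVP to B3LYP/6-31G(d)//B3LYP-D3(BJ)/def2-SVP raises the barrier, counted from the separated molecules, by 10.3 kcal/mol. Beside it we note that in electronic energy in the gas phase, the change from B3LYP-D3(BJ)/def2-SVP to B3LYP-D3(BJ)/6-31G(d)//B3LYP-D3(BJ)/def2-SVP moves the barrier, counted from the separated molecules, by 0.7 kcal/mol: the two values count as about the same. The third shift completes the row: in electronic energy in the gas phase, the change from B3LYP-D3(BJ)/def2-SVP to ωB97X-D/6-311+G(d,p)//B3LYP-D3(BJ)/def2-SVP raises the barrier, counted from the separated molecules, by 6.4 kcal/mol.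

Continuum solvent comes last on the board. The barrier, counted from the separated molecules, moves by 0.8 kcal/mol on the way from the gas phase into a conductor-like polarizable continuum model of acetonitrile, at B3LYP-D3(BJ)/def2-SVP, in electronic energy: the two values count as about the same. A second model of that solvent goes beside it: the barrier, counted from the separated molecules, moves by 0.3 kcal/mol on the way from the gas phase into the SMD (solvation model based on density) continuum model of acetonitrile, at B3LYP-D3(BJ)/def2-SVP, in electronic energy: the two values count as about the same. We change the solvent now: the barrier, counted from the separated molecules, moves by 0.5 kcal/mol on the way from the gas phase into a conductor-like polarizable continuum model of toluene, at B3LYP-D3(BJ)/def2-SVP, in electronic energy: the two values count as about the same. Its partner model closes the list: the barrier, counted from the separated molecules, moves by 0.8 kcal/mol on the way from the gas phase into the SMD (solvation model based on density) continuum model of toluene, at B3LYP-D3(BJ)/def2-SVP, in electronic energy: the two values count as about the same.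

Where does the step lead? The path closes with a reaction energy of -62.7 kcal/mol at ωB97M-V/def2-TZVP//B3LYP-D3(BJ)/def2-SVP in the gas phase, in electronic energy, between the minima at the two ends of the path. We also write down a reaction energy of -60.3 kcal/mol at B3LYP-D3(BJ)/def2-SVP in the gas phase, in electronic energy, between the minima at the two ends of the path. The calculation gives a reaction energy of -67.2 kcal/mol at ωB97M-V/def2-TZVP//B3LYP-D3(BJ)/def2-SVP in the gas phase, in electronic energy, between the separate, relaxed molecules of the two sides. The blind forecast of -45.0 kcal/mol for the reaction energy in electronic energy between the separate, relaxed molecules of the two sides at ωB97M-V/def2-TZVP//B3LYP-D3(BJ)/def2-SVP in the gas phase lies 22.2 kcal/mol over the calculated value.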